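`C[N+:9]([B-:5](F)(F)[CH2:2][C:6](c1cccc(F)c1)=[CH2:7])=[CH2:3]`

The bond to be made is C7-C3 and the bond to be broken is C2-B5, in the labels of the 3-fluorophenyl member, `C[N+:9]([B-:5](F)(F)[CH2:2][C:6](c1cccc(F)c1)=[CH2:7])=[CH2:3]>>C[N:9]([B:5](F)F)[CH2:3][CH2:7][C:6](c1cccc(F)c1)=[CH2:2]`. In the reactant, C3 is doubly bonded to N9, which carries a formal positive charge, and N9 is bonded to B5, which carries a formal negative charge and two fluorines. Follow the chain from C3 through N9, B5, C2 and C6 to C7: six atoms, and its two ends are the carbons that join. C7-C3 forms, C2-B5 breaks, C7-C6 drops to a single bond, C6-C2 rises to a double bond and N9-C3 drops to a single bond. The product has lost both formal charges, with N9 bonded to C3, B5 and its methyl group.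

The 2-furyl member is drawn `C[N+:9]([B-:5](F)(F)[CH2:2][C:6](c1ccco1)=[CH2:7])=[CH2:3]>>C[N:9]([B:5](F)F)[CH2:3][CH2:7][C:6](c1ccco1)=[CH2:2]`. The one change is the group on C6, where a 2-furyl ring replaces the 3-fluorophenyl ring. C6 neither gains nor loses a bond as drawn, yet it stands next to C7, which takes up the new bond, and next to C2, which gives up boron. What does this exchange do to the barrier? Does it reach C7-C3 and C2-B5 alike, or one of them alone? And does the step end in a different place?

What follows is electronic energy at ωB97M-V/def2-TZVP on geometries from B3LYP-D3(BJ)/def2-SVP in the gas phase, with each barrier counted from the reactant at its lowest located minimum, wherever nothing else is named. The calculation finds that going from the 2-furyl member to the 3-fluorophenyl member raises the barrier in electronic energy above the reactant at its lowest located minimum at ωB97M-V/def2-TZVP//B3LYP-D3(BJ)/def2-SVP in the gas phase by 1.3 kcal/mol, from 7.0 kcal/mol to 8.3 kcal/mol.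

At the transition state of each member the reacting atoms form a ring of six atoms, a chair. For the comparison of the bonds, by bond order is meant the Wiberg bond order in the IAO basis, by charge the IAO charge, at B3LYP-D3(BJ)/def2-SVP. How far along the path do these saddle points lie? The transition state is early in both members. Which of the two bonds has come further, C7-C3 or C2-B5? C7-C3 is further along than C2-B5 at the transition state of the 2-furyl member. Turning to the other group, at the transition state of the 3-fluorophenyl member, C2-B5 is less advanced than C7-C3. What of the progress of these bonds on average, the charges on the reacting carbons and on boron, and the evenness of the change? Side by side, the two members are about the same in the mean share of their change in bond order that the two forming and breaking bonds have made, the charge on C7, the charge on C2, the charge on B5, the charge on C3 and the synchronicity, all at the transition state.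

For the end of the step, the calculation has it that the reaction energy in electronic energy between the reactant and the product, each at its lowest located minimum at ωB97M-V/def2-TZVP//B3LYP-D3(BJ)/def2-SVP in the gas phase for the 2-furyl member, -24.0 kcal/mol, and that for the 3-fluorophenyl member, -24.2 kcal/mol, are about the same. How far does the difference in barrier hang on the level of theory? The calculation also shows that the barrier in electronic energy above the reactant at its lowest located minimum at B3LYP-D3(BJ)/def2-SVP in the gas phase for the 2-furyl member, 3.3 kcal/mol, and that for the 3-fluorophenyl member, 4.1 kcal/mol, are about the same.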